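`COC(OC)[C@@H:4](C)[C:5](=O)[CH:8]=[N+:3]=[N-:7]`

The bonds to be made and broken are C4-C8, C4-C5 and C8-N3, in the reaction `COC(OC)[C@@H:4](C)[C:5](=O)[CH:8]=[N+:3]=[N-:7]>>COC(OC)[C@@H:4](C)[CH:8]=[C:5]=O.[N:3]#[N:7]`. The step drawn here, read from left to right, is a Wolff rearrangement.

What is the reactant? It is a diazo ketone. Its carbonyl carbon C5 bears the oxygen and stands between C4 and C8. C8 bears one hydrogen and the diazo group, in which N3 carries the positive formal charge and N7 the negative one.

What sits at the carbon that changes partners? C4 is a stereocentre with a hydrogen, a methyl group and a dimethoxymethyl group, whose acetal carbon holds two methoxy groups.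

Which bonds change? C8-N3 breaks, and N3 leaves with N7 as dinitrogen, N3-N7 rising to a triple bond. C4-C5 breaks and C4-C8 forms: C4 passes with its three substituents from C5 to C8.

What is new in the product? It is a ketene: C5-C8 rises to a double bond, C5 now bears C8 and the oxygen, and C8 bears C4 and its hydrogen.

Gas phase, electronic energies, barriers from the reactant at its lowest located minimum; the geometries come from B3LYP-D3(BJ)/def2-SVP.

Between B3LYP-D3(BJ)/def2-SVP and B3LYP-D3(BJ)/def2-TZVP this step's barrier moves by -5.9 kcal/mol: from 43.4 kcal/mol to 37.5 kcal/mol. The moves of 110 steps computed alike in its class have the median -5.7 kcal/mol; eight of ten are found in the span from -6.2 kcal/mol to -4.9 kcal/mol: this step lies inside that span. The class's median added to the barrier at B3LYP-D3(BJ)/def2-SVP estimates the barrier at B3LYP-D3(BJ)/def2-TZVP for a next step computed alike, 0.8 kcal/mol being the allowance: for eight of ten or more of the counted steps the allowance was enough. With nothing added this step's barriers at B3LYP-D3(BJ)/def2-SVP and at B3LYP-D3(BJ)/def2-TZVP lie 5.9 kcal/mol apart; the class's median added gives a sum of 37.7 kcal/mol, 0.2 kcal/mol away: within the allowance. This step is itself among the 110 steps counted.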